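The question is which bonds have to be made and which broken in `C/[N+:8]([O-:4])=[CH:6]/c1ccccc1Cl.FC(F)(F)[C:2]#[CH:9]>>C[N:8]1[O:4][C:2](C(F)(F)F)=[CH:9][C@H:6]1c1ccccc1Cl`, and what sits at the atoms that react. As drawn, from left to right, this step is a 1,3-dipolar cycloaddition of a nitrone to an alkyne. Two bonds have to be made, C6-C9 and O4-C2, and neither has a counterpart on the left side. No bond is drawn as breaking outright; what disappears is one bond each from two multiple bonds. C6-N8, a double bond in the reactant, drops to a single bond. C9-C2, a triple bond in the reactant, is a double bond in the product. One molecule on the left is the nitrone: N8 bears a methyl group and a formal positive charge, O4 bears a formal negative charge, and C6 bears a phenyl ring with chlorine on the ring carbon next to the point of attachment. The other molecule on the left is a terminal alkyne, with the trifluoromethyl group on C2 and a hydrogen on C9. With its two ends different, the product has the trifluoromethyl group on the ring carbon bonded to oxygen. The right side is one neutral molecule, built on a ring of five atoms in the order N8, O4, C2, C9, C6. The formal charges of the left side are absent from it. C6 is a stereocentre in the product, drawn as a single configuration. In this class two molecules become one; energies, geometries and harmonic frequencies alike come from B3LYP-D3(BJ)/def2-SVP, gas phase; both reaction energies are taken between the separate, relaxed molecules of the two sides, the reactant side's energy being taken off the product side's; each species counts as an ideal gas at 1 atm, 298.15 K. This step's reaction energy: -48.9 kcal/mol in electronic energy, -33.0 kcal/mol in free energy; the correction is +15.9 kcal/mol. By itself the entropy term is +13.4 kcal/mol: of two molecules' translation and rotation only one molecule's is left in the product; the remaining +2.5 kcal/mol of the correction comes from zero-point energy and thermal enthalpy. Taking every class together, over 22,021 computed steps in which two molecules become one, none larger than 28 non-hydrogen atoms, +18.1 kcal/mol is the median correction, and from +16.1 kcal/mol to +19.7 kcal/mol lie four in five; for a step whose class is not counted, that gives: electronic reaction energy plus 18.1 kcal/mol, margin 2.0 kcal/mol. That count is mostly of cycloadditions, though, and a whole class of any kind can lie outside its margin, often at about 15 kcal/mol. Among 422 counted steps of this class the median correction is +16.9 kcal/mol; +15.4 kcal/mol to +18.3 kcal/mol holds four in five; the step told here stands inside that range. On a further step of the class the estimate of the reaction energy in free energy is its electronic reaction energy plus 16.9 kcal/mol, give or take 1.5 kcal/mol, as far as that range reaches from the median; a margin here is on the correction alone, not on the reaction energy's own accuracy. Worked on this step, the rule by the count of molecules gives -30.8 kcal/mol; computed: -33.0 kcal/mol; 2.2 kcal/mol apart, outside the count's margin of 2.0 kcal/mol. By the class's rule the estimate is -48.9 kcal/mol plus 16.9 kcal/mol, or -32.0 kcal/mol: a gap of 1.0 kcal/mol to the computed -33.0 kcal/mol, inside that rule's margin of 1.5 kcal/mol; on this step the class's rule is the closer of the two.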